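The furan ring of `CO[c:5]1[cH:7][cH:9][cH:1]o1` carries a methoxy group on C5, a carbon bonded to the ring oxygen, and a hydrogen on C1, the other carbon bonded to that oxygen. In `C/[CH:3]=[CH:4]\C(=O)CC`, the double bond C3-C4 bears a methyl group on C3 and a propanoyl group on C4, with the carbonyl carbon bonded directly to C4. The step as drawn is `CO[c:5]1o[cH:1][cH:9][cH:7]1.CCC(=O)/[CH:4]=[CH:3]\C>>CCC(=O)[C@H:4]1[C@@H:1]2O[C@@:5](OC)([CH:7]=[CH:9]2)[C@H:3]1C`. The step drawn here, read from left to right, is a Diels-Alder reaction. Two bonds form, C5-C3 and C1-C4. In the product the ring oxygen bridges C1 and C5. C7-C9 rises to a double bond, while C5-C7, C9-C1 and C3-C4 each drop to a single bond. At the transition state the reacting atoms form a ring of six atoms; this saddle point is endo, with propanoyl as the reference group, and the propanoyl carbonyl group is s-cis to the double bond C3-C4. How high is the climb to it? And how many different numbers can that one saddle point be quoted as?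

Unless something else is named, barriers are counted from the separated molecules and given in electronic energy, in the gas phase, at ωB97M-V/def2-TZVP//B3LYP-D3(BJ)/def2-SVP. The calculation arrives at a barrier that comes to 19.3 kcal/mol above the separated molecules, in electronic energy at ωB97M-V/def2-TZVP//B3LYP-D3(BJ)/def2-SVP in the gas phase. Zero-point energy is the vibrational energy that a molecule retains even in its lowest vibrational state. With this term included, the saddle point has a barrier that comes to 20.4 kcal/mol above the separated molecules, in electronic energy with zero-point energy at ωB97M-V/def2-TZVP//B3LYP-D3(BJ)/def2-SVP in the gas phase. Enthalpy is the next kind of energy, and it brings a barrier that comes to 19.8 kcal/mol above the separated molecules, in enthalpy at ωB97M-V/def2-TZVP//B3LYP-D3(BJ)/def2-SVP in the gas phase. At B3LYP-D3(BJ)/def2-SVP in the gas phase, enthalpy in place of electronic energy moves the barrier, counted from the separated molecules, by 0.5 kcal/mol: the two values count as about the same. For free energy, the saddle point has a barrier that comes to 34.2 kcal/mol above the separated molecules, in free energy (harmonic, 1 atm) at ωB97M-V/def2-TZVP//B3LYP-D3(BJ)/def2-SVP in the gas phase. At B3LYP-D3(BJ)/def2-SVP in the gas phase, free energy (harmonic, 1 atm) in place of electronic energy raises the barrier, counted from the separated molecules, by 14.9 kcal/mol. The treatment of low modes is another choice, and it leads to a barrier that comes to 34.7 kcal/mol above the separated molecules, in free energy (low modes after Grimme, 1 atm) at ωB97M-V/def2-TZVP//B3LYP-D3(BJ)/def2-SVP in the gas phase. The standard state is the last choice, and it leads to a barrier that comes to 32.3 kcal/mol above the separated molecules, in free energy (harmonic, 1 M) at ωB97M-V/def2-TZVP//B3LYP-D3(BJ)/def2-SVP in the gas phase. The same choice, made beside the treatment of low modes, leads to a barrier that comes to 32.8 kcal/mol above the separated molecules, in free energy (low modes after Grimme, 1 M) at ωB97M-V/def2-TZVP//B3LYP-D3(BJ)/def2-SVP in the gas phase.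

Where does the step lead? The path ends with a -2.1 kcal/mol reaction energy between the minima at the two ends of the path, in electronic energy at B3LYP-D3(BJ)/def2-SVP in the gas phase. It also ends with a -10.4 kcal/mol reaction energy between the minima at the two ends of the path, in electronic energy at ωB97M-V/def2-TZVP//B3LYP-D3(BJ)/def2-SVP in the gas phase.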